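Let us start with what sits on the board: `C/[C:6](c1cccc(F)c1)=[S+:2]\[O-:8]` on the left and `FC(F)(F)[C:3]#[CH:5]` beside it. C6 carries a methyl group and a fluorophenyl ring, with the fluorine meta to the point of attachment. C6 is doubly bound to S2, S2 bears the formal positive charge, and O8, bound to S2, bears the formal negative charge. In the second molecule C3 and C5 are joined by a triple bond. C3 carries the trifluoromethyl group, and C5 carries only a hydrogen. So the two ends of the alkyne are different, and the two ends of the three-atom chain, C6 and O8, are different as well.

Now the fork. C6 and O8 must each take one alkyne carbon, and there are two ways to assign them. We draw one way as `C/[C:6](c1cccc(F)c1)=[S+:2]\[O-:8].FC(F)(F)[C:3]#[CH:5]>>C[C@:6]1(c2cccc(F)c2)[S:2][O:8][CH:5]=[C:3]1C(F)(F)F`. C6-C3 forms and O8-C5 forms; this is the substituted carbon at carbon path. We draw the other way as `C/[C:6](c1cccc(F)c1)=[S+:2]\[O-:8].FC(F)(F)[C:3]#[CH:5]>>C[C@:6]1(c2cccc(F)c2)[S:2][O:8][C:3](C(F)(F)F)=[CH:5]1`. C6-C5 forms and O8-C3 forms; this is the substituted carbon at oxygen path. Each product is a ring of five atoms, with C6, S2, O8 and both former alkyne carbons in it. C6-S2 drops to a single bond in each product, and the former triple bond stands as the ring's carbon-carbon double bond.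

What would one expect from these structures alone? The forecaster reasoned that the trifluoromethyl group would make C5 the electrophilic end of the alkyne. It reasoned that the methyl and aryl groups would push density onto C6, and that C6 would then be the natural partner for C5. The forecaster argued that C3 would bring its trifluoromethyl group up against the methyl and aryl groups if it bonded to C6, and that the small oxygen end would spare C3 that contact. The forecaster expected that the substituted carbon at oxygen path would have the lower barrier, and that a clear gap would separate the two paths.

Before we write any energy, we agree the convention: barriers are counted from the separated molecules; unless something else is named they are given in electronic energy, in the gas phase, at ωB97M-V/def2-TZVP//B3LYP-D3(BJ)/def2-SVP. The blind forecast that the substituted carbon at oxygen path would have the lower barrier does not hold: the barrier in electronic energy above the separated molecules at ωB97M-V/def2-TZVP//B3LYP-D3(BJ)/def2-SVP in the gas phase on the substituted carbon at oxygen path, 19.4 kcal/mol, is higher than that on the substituted carbon at carbon path, 17.5 kcal/mol. As to the size of the separation, the blind forecast of 3.5 kcal/mol for the gap by which the substituted carbon at oxygen path would lie below the other, both barriers taken in electronic energy above the separated molecules at ωB97M-V/def2-TZVP//B3LYP-D3(BJ)/def2-SVP in the gas phase, came out 5.4 kcal/mol too large.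

We now write the two barriers as one line on the board. In the calculation, the barrier in electronic energy above the separated molecules at ωB97M-V/def2-TZVP//B3LYP-D3(BJ)/def2-SVP in the gas phase of the substituted carbon at carbon path lies 1.9 kcal/mol below that of the substituted carbon at oxygen path. The substituted carbon at carbon path is favoured over the substituted carbon at oxygen path, of the paths computed.

That gives us the energies, and now we want the structures behind them. We walk each path to its saddle point, where the reacting atoms form a ring of five atoms in both cases. The atoms we look at are the same on each path: C6, S2, O8, C3 and C5. Only the pairing differs. For the charges we need one line of convention: charges are IAO charges and bond orders are Wiberg bond orders in the IAO basis, at B3LYP-D3(BJ)/def2-SVP.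

On the substituted carbon at carbon path C3 is the partner of C6, and C5 is the partner of O8. The optimised structure there has C6-C3 at 2.40 Å and O8-C5 at 1.99 Å at the transition state of the substituted carbon at carbon path. Its alkyne carbons carry -0.19 e on C3 and -0.06 e on C5.

On the substituted carbon at oxygen path the pairs are swapped: C5 goes with C6, and C3 goes with O8. The saddle point of this path shows C6-C5 at 2.25 Å and O8-C3 at 2.09 Å at the transition state of the substituted carbon at oxygen path. Its alkyne carbons carry -0.21 e on C5 and -0.02 e on C3.

What about the two ends of the three-atom chain? The two paths are about the same in the charge on C6 and the charge on O8, all at the transition state. And where do the saddle points stand between the starting molecules and the products? The transition state is early in both paths.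

We keep a second pair of barriers on the board, where the barrier in electronic energy above the separated molecules at B3LYP-D3(BJ)/def2-SVP in the gas phase on the substituted carbon at carbon path, 6.8 kcal/mol, is lower than that on the substituted carbon at oxygen path, 10.5 kcal/mol. Last come the two products, `C[C@]1(c2cccc(F)c2)SOC=C1C(F)(F)F` and `C[C@@]1(c2cccc(F)c2)C=C(C(F)(F)F)OS1`, and for them the reaction energy in electronic energy between the separate, relaxed molecules of the two sides at ωB97M-V/def2-TZVP//B3LYP-D3(BJ)/def2-SVP in the gas phase on the substituted carbon at oxygen path, -51.8 kcal/mol, is higher than that on the substituted carbon at carbon path, -54.3 kcal/mol.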